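`FC(F)(F)c1ccc([N:4]=[N+:5]=[N-:6])cc1.CC(=O)[C:1]#[CH:2]`

Two bonds have to be made in this step: N4-C2 forms, and N6-C1 forms. No bond of the drawn structures breaks outright. The azide `FC(F)(F)c1ccc([N:4]=[N+:5]=[N-:6])cc1` carries its three nitrogen atoms in a chain on a benzene ring, opposite a trifluoromethyl group; N4 is the nitrogen attached to the ring and N6 is the chain's free end. The alkyne `CC(=O)[C:1]#[CH:2]` has an acetyl group on C1 and a hydrogen on C2. In the product `CC(=O)[c:1]1[n:6][n:5][n:4](-c2ccc(C(F)(F)F)cc2)[cH:2]1` the acetyl group stands on the carbon next to N6, and the carbon bearing hydrogen is bound to the nitrogen that holds the aryl group. The C2-C1 triple bond of the alkyne is drawn in the product as part of a five-membered ring.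

At the saddle point the reacting atoms form a ring of five atoms. Its geometry, and those of the minima on both sides, were optimised at B3LYP-D3(BJ)/def2-SVP in the gas phase; every other level discussed below is a single point on these geometries. What remains open is a matter of numbers. How high is the barrier at the level of the geometries? What do the other two levels give for this same saddle point? How far does each of them stand from the starting value?

A convention is needed before any value is quoted: energies are given in electronic energy at B3LYP-D3(BJ)/def2-SVP in the gas phase, unless something else is named, and a barrier is counted from the separated molecules. For the approach of azide and alkyne, on the geometries optimised at B3LYP-D3(BJ)/def2-SVP, the saddle point's and those of the minima on both sides, the barrier in electronic energy above the separated molecules in the gas phase comes to 11.9 kcal/mol at B3LYP-D3(BJ)/def2-SVP, 15.1 kcal/mol at B3LYP-D3(BJ)/def2-TZVP and 20.0 kcal/mol at M06-2X/def2-TZVP.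

The reaction energies belong to a separate question, that of how the triazole product stands against the two reactants. The geometries' own level yields a reaction energy of -76.6 kcal/mol in electronic energy between the separate, relaxed molecules of the two sides at B3LYP-D3(BJ)/def2-SVP in the gas phase. With the second level the calculation finds a reaction energy of -68.8 kcal/mol in electronic energy between the separate, relaxed molecules of the two sides at B3LYP-D3(BJ)/def2-TZVP//B3LYP-D3(BJ)/def2-SVP in the gas phase. The third level returns a reaction energy of -73.8 kcal/mol in electronic energy between the separate, relaxed molecules of the two sides at M06-2X/def2-TZVP//B3LYP-D3(BJ)/def2-SVP in the gas phase.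

There remain the shifts of the barrier against the starting level, taken in the same order. For the second level, going from B3LYP-D3(BJ)/def2-SVP to B3LYP-D3(BJ)/def2-TZVP//B3LYP-D3(BJ)/def2-SVP, in electronic energy in the gas phase, raises the barrier, counted from the separated molecules, by 3.2 kcal/mol. For the third, going from B3LYP-D3(BJ)/def2-SVP to M06-2X/def2-TZVP//B3LYP-D3(BJ)/def2-SVP, in electronic energy in the gas phase, raises the barrier, counted from the separated molecules, by 8.0 kcal/mol.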